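At the reactant end of the path stand two separate molecules. The reaction as drawn is `Fc1c(F)c(F)c([N:9]=[N+:1]=[N-:7])c(F)c1F.C/[CH:8]=[CH:3]\C=O>>C[C@H:8]1[N:7]=[N:1][N:9](c2c(F)c(F)c(F)c(F)c2F)[C@H:3]1C=O`. One partner is an azide: the chain N9, N1, N7 is joined to a benzene ring through N9, and the other five ring positions each carry a fluorine atom. As drawn, N1 bears a positive formal charge and N7 a negative one. The other partner is an alkene with its double bond between C3 and C8: C3 carries the carbonyl group, and C8 carries a methyl group.

As drawn, from left to right, this step is a 1,3-dipolar cycloaddition of an azide to an alkene.

Comparing the two sides of the drawing tells which bonds have to change. N9-C3 forms and N7-C8 forms, two new bonds, and in the drawn product the atoms N9, N1, N7, C8 and C3 make up a ring of five atoms. C3-C8 drops to a single bond, and N9-N1 drops to a single bond. The drawn product carries no formal charges. It keeps the methyl group on C8, the carbonyl group on C3 and the fluorinated ring on N9.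

What stays open is where these atoms stand along the way, where the top of the path lies and how high it is. Two conventions apply from here on. The setting, unless another is named: electronic energy, B3LYP-D3(BJ)/def2-SVP, the gas phase, with a barrier measured from the complex of the two partners. Bond orders are Wiberg bond orders in the IAO basis and charges are IAO charges.

The path has a single stage. How far does N9 stand from C3, and N7 from C8, on the reactant side of the path? The point at 3% of the stretch of the path in which the bonds change has an electronic energy at B3LYP-D3(BJ)/def2-SVP in the gas phase of 11.8 kcal/mol above the complex of the two partners, with 2.55 Å for N9-C3 (bond order 0.05), 2.53 Å for N7-C8 (0.07).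

Where does the transition state lie? The transition state comes at 45% of the stretch of the path in which the bonds change.

How high is it? The calculation gives a 21.3 kcal/mol barrier at B3LYP-D3(BJ)/def2-SVP in the gas phase, in electronic energy, above the complex of the two partners, next to a 24.6 kcal/mol barrier at ωB97M-V/def2-TZVP//B3LYP-D3(BJ)/def2-SVP in the gas phase, in electronic energy, above the complex of the two partners.

The atoms to watch at the transition state are N9 with C3 and N7 with C8. The point at 45% of the stretch of the path in which the bonds change has an electronic energy at B3LYP-D3(BJ)/def2-SVP in the gas phase of 21.3 kcal/mol above the complex of the two partners, with 2.18 Å for N9-C3 (bond order 0.29), 2.01 Å for N7-C8 (0.44). At 45% of that stretch the path is not yet at its end: the energy there lies 34.1 kcal/mol above the minimum at the product end of the path. The step as a whole has a reaction energy of -12.8 kcal/mol at B3LYP-D3(BJ)/def2-SVP in the gas phase, in electronic energy, between the minima at the two ends of the path.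

Is the transition state early or late? At the transition state the two forming bonds stand, on average, at 37% of their change in bond order; under 40% counts as early and over 60% as late, so it is early; the per cent of the stretch measures something else, the place on the way. On the same geometries the more reliable ωB97M-V/def2-TZVP gives this step a reaction energy of -20.3 kcal/mol.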